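`O=[N+]([O-])c1cccc([C@H](O)[C@@H]2CCCC[C:3]2=[O:6])c1.[FeH2:7]<-1<-2(<-[C-]#[O+])<-[P:8](CC[NH:5]1CC[P]2(C)C)(C)C`

Two hydrogen atoms, H7a and H7b, sit directly on the metal Fe7 in the step `O=[N+]([O-])c1cccc([C@H](O)[C@@H]2CCCC[C:3]2=[O:6])c1.[FeH2:7]<-1<-2(<-[C-]#[O+])<-[P:8](CC[NH:5]1CC[P]2(C)C)(C)C>>[FeH+:7]<-1<-2(<-[C-]#[O+])<-[P:8](CC[NH:5]1CC[P]2(C)C)(C)C.O=[N+]([O-])c1cccc([C@H](O)[C@@H]2CCCC[C@@H:3]2[O-:6])c1`. At the start Fe7 bears carbon monoxide and an amine pincer with two dimethylphosphino arms. Both geometries and energies were computed with OrbMol v2, a neural network potential. In that pincer, N5 bears H5 and is joined to P8 and to the second phosphorus atom through ethylene chains, and both phosphorus atoms carry two methyl groups. Arrows in the drawing mark ligands that give both electrons of the bond. The other partner is a ketone built on a cyclohexane ring. C3 and O6 form its carbonyl group, and the ring carbon beside C3 carries a carbon that holds a hydroxyl group and a benzene ring with a nitro group. The step is a hydride transfer from iron to a carbonyl carbon, which gives an ion pair. As drawn, C3-H7b forms, and Fe7-H7b breaks. The final form in the drawing has a positive charge on Fe7 and a negative charge on O6, and the hydroxyl group, the nitro group and H7a appear in both forms at their original places.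

The drawing leaves several questions open. How do the two partners stand at the outset? How far has H7b travelled at the top, and what do the atoms around it do there? Does H7b part from Fe7 at the finish? What becomes of H5? How much energy separates the three points, and how far can those figures be trusted?

At the start the two molecules lie together as one complex. No bond lengths are given for the start and the end, as too few were checked. The saddle geometry gives the clearest view of the transfer. C3-H7b is 1.63 Å at the top, and Fe7-H7b stands at 1.64 Å at the top. At the top O6-C3 comes to 1.25 Å. On the nitrogen side of the pair, O6···H5 is 1.85 Å at the top, and N5-H5 stands at 1.03 Å at the top. The iron core can be read from the remaining distances. Fe7-H7a is 1.55 Å at the top. At the top Fe7-P8 is 2.20 Å, and at the top Fe7-N5 measures 2.08 Å. The finish then completes the picture of the partners. At the end H7b still bridges to Fe7, though no bond is drawn. H5 stays on N5, and at the end it holds O6 in an ion pair, and its own move was not followed.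

The energies rest on a common footing. All three points were computed with paired spins, as a singlet. OrbMol v2 aims to copy ωB97M-V/def2-TZVPD, and a small network taught at that level on similar steps corrected its electronic energies. Zero-point energy is not part of the electronic energies, while a hydrogen moves in this step. Barriers count from the first minimum, in gas-phase electronic energy. The path crosses a saddle point 5.7 kcal/mol above the start. The barrier starts from one arrangement and conformer of the partners, and a lower one may exist. Counted from the start, the final form is 3.0 kcal/mol higher, and the final form faces a return barrier of 2.7 kcal/mol. One barrier of the step, forward or back, lies near the error of the method.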